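`COC(=O)c1ccc[c:9]([O:2]/[C:7](C)=[N:6]/C)c1>>COC(=O)c1ccc[c:9]([N:6](C)[C:7](C)=[O:2])c1`

`COC(=O)Oc1ccc[c:9]([O:2]/[C:7](C)=[N:6]/C)c1>>COC(=O)Oc1ccc[c:9]([N:6](C)[C:7](C)=[O:2])c1`

The pair shown is made of two reactions of a single class: from left to right as drawn, a Chapman rearrangement each time.

Both reactions have the same reacting part on the left-hand side: the benzene ring carbon C9 carries oxygen O2, O2 is attached to C7, and C7 bears a methyl group and is double-bonded to N6, which bears a methyl group of its own. On the right-hand side of each reaction stands an amide: C9 carries N6, N6 is attached to C7, and C7 is double-bonded to O2. In the methoxycarbonyl member and the methoxycarbonyloxy member alike, C9-N6 is the new bond and C9-O2 is lost, while O2-C7 rises to a double bond and C7-N6 drops to a single bond.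

The one change from member to member lies in a ring substituent. In the methoxycarbonyl member, a ring carbon holds the carbonyl carbon of a methyl ester group directly. In the methoxycarbonyloxy member, an oxygen stands between the same ring carbon and the carbonyl carbon, giving a methyl carbonate group. This group sits on neither C9 nor a ring atom next to it: one ring carbon bearing hydrogen separates its ring carbon from C9. On the left-hand side it is thus meta to the ring carbon bearing O2, and on the right-hand side meta to the ring carbon bearing N6.

What is compared throughout is the electronic reaction energy at B3LYP-D3(BJ)/def2-SVP; the four numbers rest on the structures optimised in the gas phase; both reaction energies are defined alike: the difference between the reactant and the product, each at its lowest located minimum, with the left-hand side subtracted; two reaction energies within 1.0 kcal/mol of each other are too close to call; otherwise the more negative one is named as the lower.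

The reaction energies in the gas phase are -20.6 kcal/mol (the methoxycarbonyl member) and -22.1 kcal/mol (the methoxycarbonyloxy member): a difference of 1.5 kcal/mol, and the methoxycarbonyloxy member lies lower.

In a conductor-like polarizable continuum model of acetonitrile the methoxycarbonyl member shows a reaction energy of -22.1 kcal/mol, the methoxycarbonyloxy member one of -23.8 kcal/mol; the methoxycarbonyloxy member's reaction energy is the lower of the two, by 1.7 kcal/mol.

On paper, the methoxycarbonyloxy member's reaction forwards and the methoxycarbonyl member's backwards add up to an exchange, whose energy is the methoxycarbonyloxy member's reaction energy less the methoxycarbonyl member's.

The methoxycarbonyl member's reaction energy shifts by -1.5 kcal/mol between the gas phase and the conductor-like model of acetonitrile; the methoxycarbonyloxy member's shifts by -1.7 kcal/mol; with its sign, the difference is -1.5 kcal/mol before and -1.7 kcal/mol after the change, 0.2 kcal/mol apart.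

In this class, where 178 pairs of 132 reactions are counted, one reaction energy shifts by 1.3 kcal/mol and a pair's difference by 0.3 kcal/mol (median sizes); in eight pairs out of ten the difference changes by 0.9 kcal/mol at most; a lower member is named in the gas phase in 67 pairs; in the conductor-like model of acetonitrile that member stays lower in 47, gives way in 1, and the call is too close in 19; this pair was itself counted.

On a further pair from this class, the difference in the conductor-like model of acetonitrile can be put equal to the one in the gas phase, a rule that is off by 0.9 kcal/mol or less eight times out of ten; the ranking is kept in 47 of 67 ranked pairs; the 0.3 kcal/mol of a difference compares with 1.3 kcal/mol for a reaction energy on its own: at least double; agreement between the two settings is counted; the accuracy of the continuum model is a separate matter.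

Carried over unchanged, this pair's difference would be off by 0.2 kcal/mol, within the 0.9 kcal/mol allowed; the methoxycarbonyloxy member stays the lower member, in the gas phase and in the conductor-like model of acetonitrile.

How often such an estimate holds was counted on some computed cases of the class; for further cases it may hold less often.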